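The first thought on seeing `CC[C:3](=O)[O:5]/[C:1](C)=[N:9]/C>>CC[C:3](=O)[N:9](C)[C:1](C)=[O:5]` goes to the carbonyl carbon that carries the ethyl group. That carbon, C3, is bonded to O5 in the reactant and to N9 in the product. The step drawn here, read from left to right, is a Mumm rearrangement. O5 and N9 both stay on C1, which bears a methyl group, and N9 keeps its own methyl group throughout. N9-C3 forms and O5-C3 breaks, while C1-O5 rises to a double bond and C1-N9 drops to a single bond. In the product N9 therefore has three carbon neighbours, namely C3, C1 and its methyl carbon.

The forecaster pictured a cyclic transition state running through C3, O5, C1 and N9, with C3 becoming tetrahedral. The forecaster judged that the imide should be much more stable than the starting imidate, and that this should favour a transition state displaced toward the reactant side. The forecaster reasoned that the cyclic geometry would force both partial bonds to be developed at once, and that the transition state would be central. N9-C3 should be long at that point, and O5-C3 should be stretched. The forecaster thought that the imine lone pair would make N9 a moderately good nucleophile, and that the ethyl group on C3 would be electronically neutral. The forecaster argued that the tight cycle would raise the barrier, and that the need to twist the ester group out of conjugation would raise it further.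

How high is the climb, and what does the saddle point look like? What follows is free energy (harmonic, 1 atm) at ωB97M-V/def2-TZVP on geometries from B3LYP-D3(BJ)/def2-SVP in the gas phase wherever nothing else is named, with each barrier counted from the minimum at the reactant end of the path. The path has a single stage. For the climb from the reactant to the saddle point, the calculation gives a barrier of 16.7 kcal/mol in free energy (harmonic, 1 atm) above the minimum at the reactant end of the path at ωB97M-V/def2-TZVP//B3LYP-D3(BJ)/def2-SVP in the gas phase. The blind forecast of 25.0 kcal/mol for the barrier in free energy (harmonic, 1 atm) above the minimum at the reactant end of the path at ωB97M-V/def2-TZVP//B3LYP-D3(BJ)/def2-SVP in the gas phase was 8.3 kcal/mol too high. The step as a whole carries a -16.6 kcal/mol reaction energy in free energy (harmonic, 1 atm) between the minima at the two ends of the path at ωB97M-V/def2-TZVP//B3LYP-D3(BJ)/def2-SVP in the gas phase.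

Next come the two bonds drawn as changing, and how long they are at the saddle point. The bond to be broken shows an O5-C3 distance of 1.39 Å at the reactant end of the path. The optimised saddle point has an O5-C3 distance of 1.75 Å at the transition state. The forecast of 1.75 Å for O5-C3 was exactly right, which counts as a hit. The new bond in the product shows an N9-C3 distance of 1.43 Å at the product end of the path. At the saddle point the computed structure has an N9-C3 distance of 1.88 Å at the transition state. The forecast of 1.95 Å for N9-C3 was 0.07 Å too long, which counts as a hit.

The motion across the saddle point comes next, and the saddle point has a single imaginary frequency of 356i cm-1. In that motion, N9-C3 makes up 45% of the stretching of the two forming and breaking bonds in the imaginary mode, and O5-C3 makes up 55% of the stretching of the two forming and breaking bonds in the imaginary mode.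

What happens to the electrons on the reacting atoms? By bond order is meant the Wiberg bond order in the IAO basis, by charge the IAO charge, at B3LYP-D3(BJ)/def2-SVP. The nitrogen has -0.33 e on N9 at the reactant end of the path and then -0.28 e on N9 at the transition state. For the oxygen, the same comparison gives -0.34 e on O5 at the reactant end of the path and then -0.44 e on O5 at the transition state. The carbonyl carbon has 0.54 e on C3 at the reactant end of the path and then 0.50 e on C3 at the transition state.

How far have the bonds come at the saddle point? The two drawn as forming and breaking appear as N9-C3 with a bond order of 0.44 and O5-C3 with a bond order of 0.49. The two remaining bonds of the cycle appear as C1-O5 with a bond order of 1.29 and C1-N9 with a bond order of 1.56. Measured along the path, N9-C3 has made 40% of its change in bond order, and O5-C3 has made 49% of its change in bond order. On average the two forming and breaking bonds stand at 45% of their change in bond order, and the calculation assigns the saddle point a synchronicity of 0.90 at the transition state. As for the place of the saddle point along the path, the blind forecast that the transition state would be central holds: this is a central transition state.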